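In `CC(C)[N:8]=[N+:7]=[N-:2].C[C:5](C(=O)C(F)(F)F)=[CH2:6]>>CC(C)[N:8]1[N:7]=[N:2][C@:5](C)(C(=O)C(F)(F)F)[CH2:6]1` two bonds have to be made, N8-C6 and N2-C5. N8 is the azide nitrogen that bears the isopropyl group, and N2 is the terminal nitrogen at the other end of the chain. C6 is the methylene end of the alkene and C5 its substituted end, which carries a methyl group and a carbonyl group whose carbon holds the trifluoromethyl group. Nothing is drawn as broken. Of the drawn double bonds, N8-N7 drops to a single bond, and C6-C5 drops to a single bond. N8 is joined to C6 and N2 to C5, so a ring of five atoms closes in the drawn product.

The step drawn here, read from left to right, is a 1,3-dipolar cycloaddition of an azide to an alkene.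

Where on the surface does the top of this path stand? The saddle point and the minima on both sides were optimised at B3LYP-D3(BJ)/def2-SVP in gas phase, and every other level named below is a single point on those same structures. At the saddle point the reacting atoms form a ring of five atoms. Its shape is s-trans: the non-reacting carbonyl group on C5 has its oxygen on the side of its bond to C5 away from the double bond C6-C5.

Three questions stay open. Which way does each shift go when these structures are taken to another level, and by how much? How high is the barrier at each level? And what does the energy between the two sides come to?

For all that comes, unless something else is named, barriers are counted from the separated molecules and given in electronic energy, in the gas phase, at B3LYP-D3(BJ)/def2-SVP.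

The shifts settle the opening question. One level shares its basis set with the level of the geometry, and there from B3LYP-D3(BJ)/def2-SVP to B3LYP/def2-SVP//B3LYP-D3(BJ)/def2-SVP the barrier, counted from the separated molecules, rises by 8.2 kcal/mol; both barriers are in electronic energy in the gas phase. Two further levels share a functional and differ in basis set. Taking the first of the two, from B3LYP-D3(BJ)/def2-SVP to ωB97X-D/6-311+G(d,p)//B3LYP-D3(BJ)/def2-SVP the barrier, counted from the separated molecules, rises by 5.8 kcal/mol; both barriers are in electronic energy in the gas phase. For the second, from B3LYP-D3(BJ)/def2-SVP to ωB97X-D/def2-TZVP//B3LYP-D3(BJ)/def2-SVP the barrier, counted from the separated molecules, rises by 9.2 kcal/mol; both barriers are in electronic energy in the gas phase. The last level shares its basis set with that second one, and here from B3LYP-D3(BJ)/def2-SVP to ωB97M-V/def2-TZVP//B3LYP-D3(BJ)/def2-SVP the barrier, counted from the separated molecules, rises by 6.8 kcal/mol; both barriers are in electronic energy in the gas phase.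

What do the barriers themselves come to, level by level? To start from, the calculation gives a barrier of 7.8 kcal/mol above the separated molecules, in electronic energy at B3LYP-D3(BJ)/def2-SVP in the gas phase. Next in the row stands a barrier of 16.0 kcal/mol above the separated molecules, in electronic energy at B3LYP/def2-SVP//B3LYP-D3(BJ)/def2-SVP in the gas phase. The pair that shares a functional shows a barrier of 13.6 kcal/mol above the separated molecules, in electronic energy at ωB97X-D/6-311+G(d,p)//B3LYP-D3(BJ)/def2-SVP in the gas phase, and then a barrier of 17.0 kcal/mol above the separated molecules, in electronic energy at ωB97X-D/def2-TZVP//B3LYP-D3(BJ)/def2-SVP in the gas phase. The row closes with a barrier of 14.6 kcal/mol above the separated molecules, in electronic energy at ωB97M-V/def2-TZVP//B3LYP-D3(BJ)/def2-SVP in the gas phase.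

That leaves the two ends of the path, the azide and the alkene on one side and the closed ring on the other. What lies between them? The series opens with a reaction energy that comes to -24.0 kcal/mol between the separate, relaxed molecules of the two sides, in electronic energy at B3LYP-D3(BJ)/def2-SVP in the gas phase. Next comes a reaction energy that comes to -16.3 kcal/mol between the separate, relaxed molecules of the two sides, in electronic energy at B3LYP/def2-SVP//B3LYP-D3(BJ)/def2-SVP in the gas phase. The pair that shares a functional has a reaction energy that comes to -27.1 kcal/mol between the separate, relaxed molecules of the two sides, in electronic energy at ωB97X-D/6-311+G(d,p)//B3LYP-D3(BJ)/def2-SVP in the gas phase, and then a reaction energy that comes to -23.7 kcal/mol between the separate, relaxed molecules of the two sides, in electronic energy at ωB97X-D/def2-TZVP//B3LYP-D3(BJ)/def2-SVP in the gas phase. The series closes with a reaction energy that comes to -26.3 kcal/mol between the separate, relaxed molecules of the two sides, in electronic energy at ωB97M-V/def2-TZVP//B3LYP-D3(BJ)/def2-SVP in the gas phase.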